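What did the forecaster have in front of it? I list it for myself. It had the two drawn structures, the bonds that change, the method and the medium. It had no number at all. I hold the same drawings now.

The reactant is `[H]/[N:1]=[CH:6]\[C:4](=C)[C:8](C)=O`. The product is `C=[C:4]=[CH:6][NH:1][C:8](C)=O`. I read the changes off the drawings. C8-N1 forms. C8-C4 breaks. The acetyl group sits on carbon in the reactant and on nitrogen in the product. C8, C4, C6 and N1 make a ring of four atoms at the saddle point. That is all the drawings give me.

Now the forecaster's reasoning. The forecaster reasoned that a shift within four centres should be inherently difficult. It reasoned that the acetyl carbon might ease things, because the nitrogen lone pair could begin to attack C8 while the bond to C4 loosens. The forecaster thought that the ketone would do little for the departing carbon C4. It also expected a cost from twisting the methylene group on C4 toward the allene. From these reasons the forecaster concluded that the barrier should be high.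

On the look of the saddle point, the forecaster argued that both partial bonds would have to be substantially made and unmade at once in so tight a ring. The forecaster therefore expected a central transition state. It expected the two partial bonds to C8 to be stretched to alike distances. The bond to nitrogen should be marginally the shorter, the forecaster reasoned, because attack on the carbonyl carbon would already be advanced.

Now the calculation. I take geometry before energy. The saddle point shows lengths of 1.60 Å for C8-N1 and 1.97 Å for C8-C4 at the transition state. I want bond orders as well, and I fix their meaning: bond orders are Wiberg bond orders in the IAO basis and charges are IAO charges, at B3LYP-D3(BJ)/def2-SVP on the data set's geometries. The calculation gives a C8-N1 bond order of 0.73 at the transition state and a C8-C4 bond order of 0.46. On how far each has come: C8-N1 has made 64% of its change in bond order, and C8-C4 has made 54% of its change in bond order. As a single figure, on average the two forming and breaking bonds stand at 59% of their change in bond order. The two other ring bonds show a C4-C6 bond order of 1.33 and a C6-N1 bond order of 1.54.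

Next I need energies, and a convention for them: what follows is electronic energy at B3LYP-D3/TZVP in the gas phase wherever nothing else is named, with each barrier counted from the reactant as the data set optimised it on its own. The energies are the RGD1 data set's own, at B3LYP-D3/TZVP; the set assigned the saddle point to this reaction with a trained classifier and reports no path followed from it at a DFT level; bond orders and charges are ours, at B3LYP-D3(BJ)/def2-SVP on the data set's geometries. The calculation gives a barrier of 52.8 kcal/mol in electronic energy at B3LYP-D3/TZVP in the gas phase (above the reactant as the data set optimised it on its own). Between the two sides it gives a reaction energy of 1.4 kcal/mol in electronic energy at B3LYP-D3/TZVP in the gas phase (between the molecules of the two sides, each as the data set optimised it on its own). For the way back it gives a reverse barrier of 51.5 kcal/mol in electronic energy at B3LYP-D3/TZVP in the gas phase (above the product as the data set optimised it on its own).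

Now the verdicts, item by item. On the height: the blind forecast of 38.0 kcal/mol for the barrier in electronic energy at B3LYP-D3/TZVP in the gas phase (above the reactant as the data set optimised it on its own) came out 14.8 kcal/mol too low. On the place of the saddle point: the blind forecast that the transition state would be central holds: the transition state is central. On the forming bond: the blind forecast of 1.98 Å for C8-N1 at the transition state came out 0.38 Å too long. On the breaking bond: the forecast of 2.05 Å for C8-C4 came out 0.08 Å too long, which counts as a hit.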